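Look at the groups on the reacting atoms as you read this reaction: `FC(F)(F)[C:2]#[CH:3].c1ccc2c(c1)O[B:6]([Br:4])O2>>FC(F)(F)/[C:2](=[CH:3]/[B:6]1Oc2ccccc2O1)[Br:4]`. What does the alkyne carry? C2 bears the trifluoromethyl group, and C3, its partner in the triple bond, bears a single hydrogen. And the other molecule? Its boron sits in a five-membered ring, closed by two oxygens and two neighbouring carbons of a benzene ring. Outside that ring, B6 carries one further atom, Br4. As drawn, from left to right, this step is a haloboration of an alkyne, boron and the halogen adding to one side over four centres. Which bonds change? The B6-Br4 bond breaks, and two bonds form, C3-B6 and C2-Br4. Where does each end of the broken bond land? You can read that off the product: C2 now bears Br4 beside its trifluoromethyl group, and C3 bears B6 beside its hydrogen. What about the link between those two carbons? C3-C2 is a triple bond in the alkyne and a double bond in the product. How do the groups stand across that double bond? As drawn, B6 and Br4 are cis, and the trifluoromethyl group is trans to B6. The geometries come from B3LYP-D3(BJ)/def2-SVP; the barriers, electronic energies in the gas phase, count from the separated molecules. This step's barrier is 35.6 kcal/mol at M06-2X/def2-TZVP and 33.5 kcal/mol at ωB97M-V/def2-TZVP: it moves by -2.1 kcal/mol. The moves of 87 steps computed alike in its class have the median -2.5 kcal/mol; eight of ten moves range from -3.2 kcal/mol to -1.9 kcal/mol: this step lies inside that span. Take the barrier at M06-2X/def2-TZVP of a next step computed alike and add the median of its class; the barrier at ωB97M-V/def2-TZVP should lie within 0.7 kcal/mol of that: in the class itself that held for eight of ten or more of the steps. By themselves this step's two barriers differ by 2.1 kcal/mol; the sum comes to 33.1 kcal/mol with the median, 0.4 kcal/mol away: within the allowance. This step is one of the 87 steps counted.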